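Acetic acid, `C[C:7](=[O:9])O`, has a methyl group and a hydroxyl group on its carbonyl carbon C7, whose double bond runs to O9; its partner, the parent carbodiimide `N=[C:3]=[NH:2]`, has only two double bonds to nitrogen on its central carbon C3, and each nitrogen, N2 among them, carries one hydrogen: `C[C:7](O)=[O:9].N=[C:3]=[NH:2]>>[H]/N=[C:3]1\[O:9][C:7](C)(O)[NH:2]1`. A class here gathers steps in which the same bonds change; in this step a carbon-nitrogen bond forms, a carbon-oxygen bond forms, a carbon-nitrogen double bond becomes a single bond and a carbon-oxygen double bond becomes a single bond; its fellow members are steps that start from two molecules, from a public data set, recomputed here. Of a structure only the changing bonds, and which of them have an atom in common, decide on membership; 9 non-hydrogen atoms is the largest member's size. Read as a drawing, this is the carbonyl group of the acid adding across one of the two carbon-nitrogen double bonds of the carbodiimide. The carbonyl carbon takes up the nitrogen: C7-N2 forms. The carbonyl oxygen takes up the central carbon: O9-C3 forms. C7-O9 drops to a single bond, and N2-C3 drops to a single bond. At the saddle point the reacting atoms C7, O9, C3 and N2 form a ring of four atoms. The product holds a new ring running from C3 through O9, C7 and N2 and back to C3. In it, C7 bears the methyl group and the hydroxyl group beside its two ring bonds, N2 bears its hydrogen, and C3 bears a double bond to the other nitrogen, which stands outside the ring. The geometries come from B3LYP-D3(BJ)/def2-SVP; the barriers, electronic energies in the gas phase, count from the separated molecules. This step's barrier is 40.3 kcal/mol at B3LYP-D3(BJ)/def2-SVP and 42.7 kcal/mol at ωB97M-V/def2-TZVP: it moves by +2.4 kcal/mol. Among the 88 steps of its class computed alike the median move is +1.0 kcal/mol; between -0.4 kcal/mol and +2.4 kcal/mol lie eight of ten: this step lies at the upper edge of that span. The class's median move, +1.0 kcal/mol, is smaller than the allowance, so it is the allowance that counts; what carries over to a next step computed alike is the barrier at B3LYP-D3(BJ)/def2-SVP plus the class's median, with an allowance of 1.4 kcal/mol, as an estimate of the barrier at ωB97M-V/def2-TZVP: it held in eight of ten or more of these steps. Left as it stands, this step's 40.3 kcal/mol at B3LYP-D3(BJ)/def2-SVP lies 2.4 kcal/mol from its barrier at ωB97M-V/def2-TZVP; adding the median gives 41.3 kcal/mol and leaves 1.4 kcal/mol: within the allowance. This step is itself among the 88 steps counted.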